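The bonds to be broken and made carry their atom labels in the reaction as drawn: `O=[N+]([O-])c1cccc([C@H:7]2[CH:1]=[CH:5][CH2:8][S@@:3](=O)[O:6]2)c1>>O=[N+]([O-])c1cccc(/[CH:7]=[CH:1]/[CH:5]=[CH2:8])c1.O=[S:3]=[O:6]`. The step drawn here, read from left to right, is a retro-hetero-Diels-Alder loss of sulfur dioxide from a sultine to a diene. Two single bonds have to break, C8-S3 and C7-O6. Both sit in the ring of the sultine, a ring of six atoms that runs C7, C1, C5, C8, S3, O6 and back to C7. One is a carbon-sulfur bond, the other a carbon-oxygen bond, and they start from the two ring carbons that flank the bonded sulfur and oxygen pair. C7 bears one hydrogen and a phenyl ring with a nitro group meta to the point of attachment, and it is a stereocentre as drawn. C8 is a methylene carbon. Between them lie C1 and C5, each with one hydrogen, joined by the one carbon-carbon double bond of the ring. S3 bears a second oxygen outside the ring, drawn with a double bond, and is also a stereocentre; that oxygen stays on sulfur throughout. In the carbon chain, C5-C1 drops to a single bond, and C1-C7 and C8-C5 each rise to a double bond. On the sulfur side, O6-S3 rises to a double bond. New in the products are an open chain of four carbons with a double bond at each end, the one at C7 drawn trans, carrying the aryl group on C7 and a methylene end at C8, and a separate sulfur dioxide. The nitro group and the aromatic ring are drawn unchanged. At the saddle point the reacting atoms form a ring of six atoms, and the shape is endo. Gas phase, electronic energies, barriers from the reactant at its lowest located minimum; the geometries come from B3LYP-D3(BJ)/def2-SVP. 17.2 kcal/mol at B3LYP-D3(BJ)/def2-SVP, 11.9 kcal/mol at B3LYP-D3(BJ)/def2-TZVP: this step's barrier moves by -5.3 kcal/mol between the two. That move has a median of -4.6 kcal/mol in its class (82 steps computed alike) and runs from -5.3 kcal/mol to -3.2 kcal/mol in eight of ten: this step lies at the lower edge of that span. For a next step of this class computed alike: add the class's median to the barrier at B3LYP-D3(BJ)/def2-SVP and allow for 1.4 kcal/mol: in eight of ten or more of these steps the sum lay that near the barrier at B3LYP-D3(BJ)/def2-TZVP. This step's own sum, 12.6 kcal/mol, misses its barrier at B3LYP-D3(BJ)/def2-TZVP by 0.7 kcal/mol: within the allowance; with nothing added the two barriers lie 5.3 kcal/mol apart; this step is one of the 82 steps counted.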